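The bonds at stake in `N#C[C:9]1(C#N)[CH2:4][N:7]1c1ccc(Cl)cc1>>N#C[C-:9](C#N)[N+:7](c1ccc(Cl)cc1)=[CH2:4]` are C9-C4 and N7-C4: C9-C4 breaks, and N7-C4 rises to a double bond. In the reactant, N7, C4 and C9 make up a three-membered ring. C9 carries two cyano groups, N7 carries the chlorophenyl group, and C4 is a methylene end. In the product the ring is gone: C9 bears a formal negative charge, N7 a formal positive charge, and C4 remains bonded to N7 alone among the reacting atoms. As drawn, from left to right, this step is a ring opening of an aziridine to an azomethine ylide.

The saddle point and the minima on both sides were optimised at B3LYP-D3(BJ)/def2-SVP, and every other level named below is a single point on those geometries. Two questions stay open. How high does the saddle point stand above the reactant at each level? And what is the energy balance between the closed ring and the open product at each level?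

Barriers are counted from the reactant at its lowest located minimum; unless something else is named they are given in electronic energy, in the gas phase, at B3LYP-D3(BJ)/def2-SVP. For the optimised saddle point the calculation finds a barrier of 24.5 kcal/mol in electronic energy above the reactant at its lowest located minimum at B3LYP-D3(BJ)/def2-SVP in the gas phase. Among the single points, the first to consider yields a barrier of 24.1 kcal/mol in electronic energy above the reactant at its lowest located minimum at B3LYP/def2-SVP//B3LYP-D3(BJ)/def2-SVP in the gas phase. A change of basis set brings a barrier of 26.1 kcal/mol in electronic energy above the reactant at its lowest located minimum at B3LYP-D3(BJ)/6-31G(d)//B3LYP-D3(BJ)/def2-SVP in the gas phase. A third basis set brings a barrier of 25.1 kcal/mol in electronic energy above the reactant at its lowest located minimum at B3LYP-D3(BJ)/def2-TZVP//B3LYP-D3(BJ)/def2-SVP in the gas phase. Two other functionals complete the series. The first of them yields a barrier of 33.3 kcal/mol in electronic energy above the reactant at its lowest located minimum at M06-2X/6-31G(d)//B3LYP-D3(BJ)/def2-SVP in the gas phase. The second yields a barrier of 30.2 kcal/mol in electronic energy above the reactant at its lowest located minimum at ωB97X-D/def2-SVP//B3LYP-D3(BJ)/def2-SVP in the gas phase.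

Now the balance between the two ends of the step. The optimised minima have a reaction energy of -1.2 kcal/mol in electronic energy between the separate, relaxed molecules of the two sides at B3LYP-D3(BJ)/def2-SVP in the gas phase. The series of single points opens with a reaction energy of -0.3 kcal/mol in electronic energy between the separate, relaxed molecules of the two sides at B3LYP/def2-SVP//B3LYP-D3(BJ)/def2-SVP in the gas phase. Next stands a reaction energy of 0.4 kcal/mol in electronic energy between the separate, relaxed molecules of the two sides at B3LYP-D3(BJ)/6-31G(d)//B3LYP-D3(BJ)/def2-SVP in the gas phase. The third basis set brings a reaction energy of -1.9 kcal/mol in electronic energy between the separate, relaxed molecules of the two sides at B3LYP-D3(BJ)/def2-TZVP//B3LYP-D3(BJ)/def2-SVP in the gas phase. For the two other functionals the calculation has a reaction energy of 8.4 kcal/mol in electronic energy between the separate, relaxed molecules of the two sides at M06-2X/6-31G(d)//B3LYP-D3(BJ)/def2-SVP in the gas phase. The series closes with a reaction energy of 5.9 kcal/mol in electronic energy between the separate, relaxed molecules of the two sides at ωB97X-D/def2-SVP//B3LYP-D3(BJ)/def2-SVP in the gas phase.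

What remains is the difference at the saddle point between each single point and the geometry's own level, taken in the sequence used for the barriers. The series begins with this comparison: set against B3LYP-D3(BJ)/def2-SVP, B3LYP/def2-SVP//B3LYP-D3(BJ)/def2-SVP moves the barrier, counted from the reactant at its lowest located minimum, by 0.4 kcal/mol, which counts as about the same, both in electronic energy in the gas phase. For the change of basis set, set against B3LYP-D3(BJ)/def2-SVP, B3LYP-D3(BJ)/6-31G(d)//B3LYP-D3(BJ)/def2-SVP raises the barrier, counted from the reactant at its lowest located minimum, by 1.6 kcal/mol, both in electronic energy in the gas phase. For the third basis set, set against B3LYP-D3(BJ)/def2-SVP, B3LYP-D3(BJ)/def2-TZVP//B3LYP-D3(BJ)/def2-SVP moves the barrier, counted from the reactant at its lowest located minimum, by 0.6 kcal/mol, which counts as about the same, both in electronic energy in the gas phase. Turning to the two other functionals, set against B3LYP-D3(BJ)/def2-SVP, M06-2X/6-31G(d)//B3LYP-D3(BJ)/def2-SVP raises the barrier, counted from the reactant at its lowest located minimum, by 8.8 kcal/mol, both in electronic energy in the gas phase. Finally, set against B3LYP-D3(BJ)/def2-SVP, ωB97X-D/def2-SVP//B3LYP-D3(BJ)/def2-SVP raises the barrier, counted from the reactant at its lowest located minimum, by 5.7 kcal/mol, both in electronic energy in the gas phase. Outside that comparison, for steps of this kind the more reliable ωB97M-V/def2-TZVP puts the reaction energy about 9 kcal/mol higher than B3LYP-D3(BJ)/def2-TZVP does, which would make it about +7 kcal/mol for this step. In electronic energy the step is therefore uphill, not downhill. ωB97M-V/def2-TZVP also gives this step a barrier of 32.6 kcal/mol.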